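`C[S:8]Cc1ccccc1F.N#C[CH2:9][Br:1]`

Let me start with what I can see. S8 carries a methyl group on one side and a benzyl group on the other. The ring of that benzyl group has six carbons. A fluorine sits on the ring carbon next to the one bearing the methylene. S8 has two carbon neighbours and no formal charge. The second molecule is small. C9 is a methylene carbon with a cyano group on one side and Br1 on the other. It has two hydrogens as well, and that is all.

Now the reaction as drawn: `C[S:8]Cc1ccccc1F.N#C[CH2:9][Br:1]>>C[S@@+:8](Cc1ccccc1F)[CH2:9]C#N.[Br-:1]`. As drawn, from left to right, this step is a bimolecular alkylation of a sulfide by an alkyl halide to a sulfonium salt.

I read the changes off the two sides. S8-C9 forms. C9-Br1 breaks. Those are the two bonds on my list. The methyl group, the benzyl group and the cyano group keep their connections. On the right, S8 holds three different carbon groups and a formal positive charge: methyl, benzyl and cyanomethyl. Br1 stands alone as an anion with a formal negative charge. Both changes meet at C9. That is the atom I will watch.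

For the numbers ahead, energies are given in electronic energy at B3LYP-D3(BJ)/ma-def2-SVP (with p functions on hydrogen) in a conductor-like polarizable continuum model of acetonitrile, unless something else is named, and a barrier is counted from the complex of the two partners; the geometries were optimised in that medium too. Likewise, the charges are IAO charges and the bond orders are of Wiberg's kind, in the IAO basis. The path has a single stage. I go along that path from the left side of the drawing.

What do S8-C9 and C9-Br1 look like on the climb? In the calculation, at 25% of the stretch of the path in which the bonds change the electronic energy at B3LYP-D3(BJ)/ma-def2-SVP (with p functions on hydrogen) in a conductor-like polarizable continuum model of acetonitrile is 9.7 kcal/mol above the complex of the two partners, with S8-C9 at 2.71 Å (bond order 0.16), C9-Br1 at 2.28 Å (0.71).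

I stay with C9. Where does the transition state lie? The transition state lies at 49% of the stretch of the path in which the bonds change. Judged by how far the bond changes have come at the transition state, 49% on average (under 40% early, over 60% late), the transition state is central; the per cent of the stretch says where it lies on the way, which is another measure.

That fixes its place on the way. How high is it? Computed, the step has a barrier in electronic energy above the complex of the two partners at B3LYP-D3(BJ)/ma-def2-SVP (with p functions on hydrogen) in a conductor-like polarizable continuum model of acetonitrile that comes to 13.9 kcal/mol. Beside it, the calculation sets a barrier in electronic energy above the complex of the two partners at ωB97M-V/def2-TZVP//B3LYP-D3(BJ)/ma-def2-SVP (with p functions on hydrogen) in a conductor-like polarizable continuum model of acetonitrile that comes to 22.2 kcal/mol.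

Past the top I look at S8 and Br1 again. How far from C9 do they stand near the close of the stretch? The calculation finds that at 97% of the stretch of the path in which the bonds change the electronic energy at B3LYP-D3(BJ)/ma-def2-SVP (with p functions on hydrogen) in a conductor-like polarizable continuum model of acetonitrile is 0.9 kcal/mol above the complex of the two partners, with S8-C9 at 1.96 Å (bond order 0.86), C9-Br1 at 2.97 Å (0.06). The point at 97% of that stretch is not the path's end: its energy stands 7.6 kcal/mol above the minimum at the product end of the path. The calculation gives a reaction energy of -6.7 kcal/mol in electronic energy between the minima at the two ends of the path at B3LYP-D3(BJ)/ma-def2-SVP (with p functions on hydrogen) in a conductor-like polarizable continuum model of acetonitrile.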